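Which bonds change in `C1CC1[NH2+:4][BH3-:5].COC[N:2]=[CH2:1]>>C1CC1[NH:4][BH2:5].COC[NH:2][CH3:1]`, and what does its barrier come to?

Two bonds have to be made, H4-N2 and H5-C1, and two have to be broken, H4-N4 and B5-H5. As drawn, from left to right, this step is a transfer of two hydrogens from an amine borane to an imine. The amine borane is `[BH3-:5][NH2+:4]C1CC1`. Its N4 carries a positive formal charge and bears a three-membered carbon ring, H4 and one further hydrogen. Its B5, bonded to N4, carries a negative formal charge and bears H5 and two further hydrogens. The imine is `[CH2:1]=[N:2]COC`. Its C1 is a methylene end, doubly bonded to N2, and N2 bears a methoxymethyl group. The two reacting hydrogens stand on neighbouring atoms of the amine borane, N4 and B5, and the atoms that receive them, N2 and C1, are neighbours in the imine. On the right stands `[CH3:1][NH:2]COC`, where N2 now bears the former H4, C1 now bears the former H5, and C1-N2 drops to a single bond. Beside it stands `[BH2:5][NH:4]C1CC1`, where N4 and B5 carry no formal charge.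

Geometries from B3LYP-D3(BJ)/def2-SVP; on them electronic energies in the gas phase, barriers from the separated molecules. This step's barrier is 2.1 kcal/mol at B3LYP-D3(BJ)/def2-SVP and 10.2 kcal/mol at ωB97M-V/def2-TZVP: it moves by +8.1 kcal/mol. The median move among 122 steps of its class computed alike is +7.8 kcal/mol; eight of ten are found in the span from +6.9 kcal/mol to +8.8 kcal/mol: this step lies inside that span. The ωB97M-V/def2-TZVP barrier of a next step computed alike is estimated from its B3LYP-D3(BJ)/def2-SVP barrier by adding the class's median, and 1.0 kcal/mol is the allowance: no fewer than eight of ten counted steps lay within the allowance. By themselves this step's two barriers differ by 8.1 kcal/mol; with the median added the sum reads 9.9 kcal/mol and misses by 0.3 kcal/mol: within the allowance. This step is itself among the 122 steps counted.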